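`C1[CH2:8]O[C@H:1]1[CH3:5]`

At the saddle point the reacting atoms close a ring of five: the methyl carbon C5, the ring carbon C1 that carries it, the ring oxygen, the carbon C8 on the other side of that oxygen, and the hydrogen H8 bound to C8. The case is the four-membered cyclic ether `C[C@H]1CCO1`, written with labels as `C1[CH2:8]O[C@H:1]1[CH3:5]`. Three bonds change in this one step. C5-C1 breaks, which frees the methyl group from the ring. C8-H8 breaks, and C5-H8 forms, so the departing methyl group takes a hydrogen from across the oxygen and leaves as methane, `C`. What remains is `[CH:8]1=[O+][CH-:1]C1`, still a four-membered ring, drawn with a double bond from C8 to a positively charged oxygen and a formal negative charge on C1. The whole change reads `C1[CH2:8]O[C@H:1]1[CH3:5]>>C1[CH:8]=[O+][CH-:1]1.[CH4:5]`.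

Two neutral, closed-shell bonds to carbon are given up and a charge-separated ring is left. How high is the barrier for such a step, and how much does the number depend on the level at which it is evaluated? The saddle point and the minima on either side of it were optimised at B3LYP-D3(BJ)/def2-SVP, and each further level is a single point on those structures. On conventions, what follows is electronic energy at B3LYP-D3(BJ)/def2-SVP in the gas phase wherever nothing else is named, with each barrier counted from the minimum at the reactant end of the path.

The calculation gives a barrier of 98.4 kcal/mol in electronic energy above the minimum at the reactant end of the path at B3LYP-D3(BJ)/def2-SVP in the gas phase. Across the step it gives a reaction energy of 75.3 kcal/mol in electronic energy between the minima at the two ends of the path at B3LYP-D3(BJ)/def2-SVP in the gas phase.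

What does the dispersion term contribute? With that term left out, the calculation gives a barrier of 98.6 kcal/mol in electronic energy above the minimum at the reactant end of the path at B3LYP/def2-SVP//B3LYP-D3(BJ)/def2-SVP in the gas phase. Put as a difference, at B3LYP-D3(BJ)/def2-SVP, in electronic energy, the D3(BJ) dispersion term moves the barrier, counted from the minimum at the reactant end of the path, by 0.2 kcal/mol, which counts as about the same. The companion value for the whole step is a reaction energy of 74.1 kcal/mol in electronic energy between the minima at the two ends of the path at B3LYP/def2-SVP//B3LYP-D3(BJ)/def2-SVP in the gas phase.

What do the two remaining levels give? The next one yields a barrier of 103.1 kcal/mol in electronic energy above the minimum at the reactant end of the path at M06-2X/def2-TZVP//B3LYP-D3(BJ)/def2-SVP in the gas phase. As a shift, set against B3LYP-D3(BJ)/def2-SVP, M06-2X/def2-TZVP//B3LYP-D3(BJ)/def2-SVP raises the barrier, counted from the minimum at the reactant end of the path, by 4.7 kcal/mol, both in electronic energy in the gas phase. For the step as a whole this level gives a reaction energy of 80.4 kcal/mol in electronic energy between the minima at the two ends of the path at M06-2X/def2-TZVP//B3LYP-D3(BJ)/def2-SVP in the gas phase.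

The final level in the series gives a barrier of 102.8 kcal/mol in electronic energy above the minimum at the reactant end of the path at ωB97M-V/def2-TZVP//B3LYP-D3(BJ)/def2-SVP in the gas phase. Alongside it stands a reaction energy of 80.4 kcal/mol in electronic energy between the minima at the two ends of the path at ωB97M-V/def2-TZVP//B3LYP-D3(BJ)/def2-SVP in the gas phase. As for the barrier, set against B3LYP-D3(BJ)/def2-SVP, ωB97M-V/def2-TZVP//B3LYP-D3(BJ)/def2-SVP raises the barrier, counted from the minimum at the reactant end of the path, by 4.4 kcal/mol, both in electronic energy in the gas phase.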